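Start with what is drawn. The diene `F[C:7]([CH:2]=[CH2:4])=[CH2:1]` carries its fluorine on C7, an inner carbon, which is double-bonded to the methylene end C1 and single-bonded to C2; C2 is double-bonded to the other methylene end, C4. The alkene `COC(=O)[C:9](Cl)=[CH2:8]` has both the chlorine and the ester group on C9, while its other alkene carbon, C8, is a plain methylene. The two molecules can therefore pair up in two ways. On the para route C4-C9 and C1-C8 form, as in the endo para path, `F[C:7]([CH:2]=[CH2:4])=[CH2:1].COC(=O)[C:9](Cl)=[CH2:8]>>COC(=O)[C@:9]1(Cl)[CH2:4][CH:2]=[C:7](F)[CH2:1][CH2:8]1`. On the meta route C4-C8 and C1-C9 form, as in the exo meta path, `F[C:7]([CH:2]=[CH2:4])=[CH2:1].COC(=O)[C:9](Cl)=[CH2:8]>>COC(=O)[C@:9]1(Cl)[CH2:1][C:7](F)=[CH:2][CH2:4][CH2:8]1`.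

Whichever way they pair, C2-C7 rises to a double bond, while C4-C2 and C7-C1 drop to single bonds, as does the old alkene bond between C8 and C9. In the para product `COC(=O)[C@:9]1(Cl)[CH2:4][CH:2]=[C:7](F)[CH2:1][CH2:8]1`, the ring carbon holding the chlorine and the ester group stands three bonds from the fluorine-bearing carbon, either way round the ring. In the meta product `COC(=O)[C@@:9]1(Cl)[CH2:8][CH2:4][CH:2]=[C:7](F)[CH2:1]1`, it stands two bonds from that carbon, through C1. Each route comes in an endo and an exo form, and within a route these two give the same pair of mirror-image products: the handedness drawn at C9 is arbitrary, as each path gives both enantiomers. All four paths have a transition state in which the reacting atoms form a ring of six atoms, with the diene s-cis.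

That leaves four paths and several open questions. How far have the new bonds come at each transition state? Which of the two has come further? How high is each barrier, and do the four separate?

Two conventions come in here. By bond order is meant the Wiberg bond order in the IAO basis, by charge the IAO charge, at B3LYP-D3(BJ)/def2-SVP. What follows is electronic energy at ωB97M-V/def2-TZVP on geometries from B3LYP-D3(BJ)/def2-SVP in the gas phase wherever nothing else is named, with each barrier counted from the separated molecules.

Take the endo para path first. On average the two forming bonds stand at 35% of their change in bond order at the transition state of the endo para path, with a synchronicity of 0.59 at the transition state of the endo para path. For this path the calculation gives a barrier on the endo para path of 17.7 kcal/mol in electronic energy above the separated molecules at ωB97M-V/def2-TZVP//B3LYP-D3(BJ)/def2-SVP in the gas phase.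

Now switch the pairing and take the exo meta path. On average the two forming bonds stand at 35% of their change in bond order at the transition state of the exo meta path, with a synchronicity of 0.68 at the transition state of the exo meta path. The computed height here is a barrier on the exo meta path of 19.1 kcal/mol in electronic energy above the separated molecules at ωB97M-V/def2-TZVP//B3LYP-D3(BJ)/def2-SVP in the gas phase.

The endo meta path makes the same new bonds as the exo meta path. On average the two forming bonds stand at 36% of their change in bond order at the transition state of the endo meta path, with a synchronicity of 0.65 at the transition state of the endo meta path. Its computed height is a barrier on the endo meta path of 18.4 kcal/mol in electronic energy above the separated molecules at ωB97M-V/def2-TZVP//B3LYP-D3(BJ)/def2-SVP in the gas phase.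

The exo para path makes the same new bonds as the endo para path. On average the two forming bonds stand at 35% of their change in bond order at the transition state of the exo para path, with a synchronicity of 0.63 at the transition state of the exo para path. Its computed height is a barrier on the exo para path of 18.5 kcal/mol in electronic energy above the separated molecules at ωB97M-V/def2-TZVP//B3LYP-D3(BJ)/def2-SVP in the gas phase.

Put the barriers side by side, beginning with the two endo paths. The barrier in electronic energy above the separated molecules at ωB97M-V/def2-TZVP//B3LYP-D3(BJ)/def2-SVP in the gas phase of the endo para path and that of the endo meta path lie 0.7 kcal/mol apart, which counts as about the same. The endo para path and the endo meta path lie too close to name a winner. Next, the endo para path against the two exo paths. The barrier in electronic energy above the separated molecules at ωB97M-V/def2-TZVP//B3LYP-D3(BJ)/def2-SVP in the gas phase of the endo para path and that of the exo para path lie 0.8 kcal/mol apart, which counts as about the same, and going from the exo meta path to the endo para path lowers the barrier in electronic energy above the separated molecules at ωB97M-V/def2-TZVP//B3LYP-D3(BJ)/def2-SVP in the gas phase by 1.4 kcal/mol, from 19.1 kcal/mol to 17.7 kcal/mol. The two exo paths also make a pair: the barrier in electronic energy above the separated molecules at ωB97M-V/def2-TZVP//B3LYP-D3(BJ)/def2-SVP in the gas phase on the exo para path, 18.5 kcal/mol, and that on the exo meta path, 19.1 kcal/mol, are about the same. So do the endo meta and exo para paths: the barrier in electronic energy above the separated molecules at ωB97M-V/def2-TZVP//B3LYP-D3(BJ)/def2-SVP in the gas phase on the endo meta path, 18.4 kcal/mol, and that on the exo para path, 18.5 kcal/mol, are about the same. Across the series the calculation shows a range of 1.4 kcal/mol between the lowest and the highest value of the barrier in electronic energy above the separated molecules at ωB97M-V/def2-TZVP//B3LYP-D3(BJ)/def2-SVP in the gas phase in the series.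

Where along the path do these transition states stand? The transition state is early in all four paths.

Which new bond has come further on each path? On the para route, at the transition state of the endo para path, C1-C8 is further along than C4-C9, and C1-C8 is further along than C4-C9 at the transition state of the exo para path. On the meta route, at the transition state of the exo meta path, C4-C8 is further along than C1-C9, and at the transition state of the endo meta path, C1-C9 is less advanced than C4-C8.

And the products? In rising order of the reaction energy in electronic energy between the separate, relaxed molecules of the two sides at ωB97M-V/def2-TZVP//B3LYP-D3(BJ)/def2-SVP in the gas phase: the endo para path, -49.8 kcal/mol, and the exo para path, -49.8 kcal/mol, and the endo meta path, -49.1 kcal/mol, and the exo meta path, -49.1 kcal/mol, about the same.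

The method behind the geometries has its own heights, and for the endo paths it gives a barrier on the endo para path of 10.1 kcal/mol in electronic energy above the separated molecules at B3LYP-D3(BJ)/def2-SVP in the gas phase and a barrier on the endo meta path of 10.9 kcal/mol in electronic energy above the separated molecules at B3LYP-D3(BJ)/def2-SVP in the gas phase. For the exo paths it gives a barrier on the exo para path of 11.4 kcal/mol in electronic energy above the separated molecules at B3LYP-D3(BJ)/def2-SVP in the gas phase and a barrier on the exo meta path of 12.1 kcal/mol in electronic energy above the separated molecules at B3LYP-D3(BJ)/def2-SVP in the gas phase.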